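The diene `CO/[CH:6]=[CH:3]/[CH:9]=[CH:2]/C` has a methoxy group on its terminus C6 and a methyl group on its other terminus C2. The dienophile `O=C/[CH:1]=[CH:7]/Cl` has the aldehyde group on C1 and the chlorine atom on C7. In the product `CO[C@@H:6]1[CH:3]=[CH:9][C@H:2](C)[C@@H:7](Cl)[C@@H:1]1C=O` all four of these carbons are ring atoms next to one another.

Which bonds must change? C6-C1 forms and C2-C7 forms, so a six-membered carbon ring closes. C9-C3 rises to a double bond. C2-C9 drops to a single bond, C3-C6 drops to a single bond, and C7-C1 drops to a single bond. At the transition state the reacting atoms form a ring of six atoms, in the endo shape, with the aldehyde group s-cis to the C7-C1 double bond.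

How high would the barrier be guessed from the drawing alone? The forecaster reasoned, mistakenly, that the methoxy group enriches C6 in electron density and that this terminus meets the electron-poorest carbon of the enal; in fact the enriched terminus is C2, which meets the enal's electron-poor beta carbon C7. It thought the chlorine would do next to nothing to help. The forecaster concluded that the barrier should lie moderately below that of a cycloaddition without such activation. For the reaction energy, the forecaster reasoned that trading two pi bonds for two sigma bonds should release much energy. It expected the four adjacent substituents on the new ring to take some of that back.

An energy needs a convention: unless something else is named, an energy here is an electronic energy at ωB97M-V/def2-TZVP on geometries from B3LYP-D3(BJ)/def2-SVP in the gas phase, and a barrier is counted from the separated molecules.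

For the saddle point the calculation finds a barrier of 14.9 kcal/mol in electronic energy above the separated molecules at ωB97M-V/def2-TZVP//B3LYP-D3(BJ)/def2-SVP in the gas phase. The blind forecast of 21.5 kcal/mol for the barrier in electronic energy above the separated molecules at ωB97M-V/def2-TZVP//B3LYP-D3(BJ)/def2-SVP in the gas phase lies 6.6 kcal/mol over the calculated value.

On the energy of the whole step, the blind forecast of -33.0 kcal/mol for the reaction energy in electronic energy between the separate, relaxed molecules of the two sides at ωB97M-V/def2-TZVP//B3LYP-D3(BJ)/def2-SVP in the gas phase lies 8.4 kcal/mol over the calculated value.

What does the same saddle point cost in other kinds of energy? For the vibrational ground state, going from electronic energy to electronic energy with zero-point energy at B3LYP-D3(BJ)/def2-SVP in the gas phase raises the barrier, counted from the separated molecules, by 2.0 kcal/mol. The thermal terms then lead to a barrier of 16.0 kcal/mol in enthalpy above the separated molecules at ωB97M-V/def2-TZVP//B3LYP-D3(BJ)/def2-SVP in the gas phase.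

Next comes the free energy. With every vibration harmonic, the outcome is a barrier of 30.7 kcal/mol in free energy (harmonic, 1 atm) above the separated molecules at ωB97M-V/def2-TZVP//B3LYP-D3(BJ)/def2-SVP in the gas phase.

What is done about soft vibrations? In the treatment after Grimme each vibration's entropy lies between that of a harmonic oscillator and that of a free rotor, closer to the rotor the softer the vibration, while zero-point energy and enthalpy stay harmonic. Treated this way, the step has a barrier of 31.2 kcal/mol in free energy (low modes after Grimme, 1 atm) above the separated molecules at ωB97M-V/def2-TZVP//B3LYP-D3(BJ)/def2-SVP in the gas phase.

The standard state remains. With it changed, the same treatment yields a barrier of 29.4 kcal/mol in free energy (low modes after Grimme, 1 M) above the separated molecules at ωB97M-V/def2-TZVP//B3LYP-D3(BJ)/def2-SVP in the gas phase.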